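All the forecaster could see was the drawing: the two reactants, the product and the bonds that change. No energy, no distance and no bond order from the calculation reached it. The step is `CC(=O)OC[c:5]1[n:10][n:4][cH:6][n:7][n:1]1.[CH:9]#[CH:3]>>CC(=O)OC[C@:5]12[N:10]=[N:4][C@H:6]([N:7]=[N:1]1)[CH:3]=[CH:9]2`. The step drawn here, read from left to right, is a Diels-Alder reaction of an azine with an alkyne. In this step, partner A is `CC(=O)OC[c:5]1[n:10][n:4][cH:6][n:7][n:1]1`, which bears N1, N4, C5, C6, N7 and N10, and partner B is `[CH:9]#[CH:3]`, which bears C3 and C9.

The ring of partner A has six atoms, four of them nitrogen, and C5 and C6 stand across from each other. C5 carries the acetoxymethyl group, while C6 carries only hydrogen. Two new bonds form, C5-C9 and C6-C3, and they tie the two carbons of partner B across the ring. C9-C3 is drawn as a triple bond on the left and a double bond on the right. N1-N7 and N10-N4 are drawn as double bonds in the product.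

The forecaster reasoned that a low-lying empty orbital on partner A would take electrons from the triple bond of partner B. It judged partner B a poor donor of electrons. It expected the ring to be a reactive partner all the same. The forecaster assumed that the loss of freedom on joining two molecules would add to the free-energy barrier. It guessed a figure for the barrier from these points.

The two ends of the ring should differ, the forecaster thought. The acetoxymethyl group should get in the way at C5, and C6 with its hydrogen should be the easier end, so C6-C3 should be shorter than C5-C9 at the saddle point. The forecaster pictured the ring as only partly disturbed and partner B as hardly bent at that point. It concluded that the forming bonds would still be long and that the transition state would be early.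

In the calculation, the path runs in one stage. For what comes next, energies are given in free energy (low modes after Grimme, 1 M) at M06-2X/def2-TZVP//B3LYP-D3(BJ)/def2-SVP in the gas phase and a barrier is counted from the complex of the two partners, unless something else is named. The whole step comes with a reaction energy that comes to -28.6 kcal/mol in free energy (low modes after Grimme, 1 M) between the minima at the two ends of the path at M06-2X/def2-TZVP//B3LYP-D3(BJ)/def2-SVP in the gas phase. The climb comes out as a barrier of 24.0 kcal/mol in free energy (low modes after Grimme, 1 M) above the complex of the two partners at M06-2X/def2-TZVP//B3LYP-D3(BJ)/def2-SVP in the gas phase. The blind forecast of 24.0 kcal/mol for the barrier in free energy (low modes after Grimme, 1 M) above the complex of the two partners at M06-2X/def2-TZVP//B3LYP-D3(BJ)/def2-SVP in the gas phase turned out exactly right, which counts as a hit.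

The orbitals that face each other are the LUMO of partner A at -3.1 eV at B3LYP-D3(BJ)/def2-SVP and the HOMO of partner B at -8.0 eV at B3LYP-D3(BJ)/def2-SVP. The gap from the HOMO of partner B to the LUMO of partner A at B3LYP-D3(BJ)/def2-SVP, 4.8 eV, is smaller than the gap from the HOMO of partner A to the LUMO of partner B at B3LYP-D3(BJ)/def2-SVP, 7.6 eV.

Now the geometry of the saddle point. The new bond at the substituted carbon of the ring comes in with a C5-C9 distance of 2.23 Å at the transition state. The forecast of 2.30 Å for C5-C9 turned out 0.07 Å too long, which counts as a hit. The new bond on the ring carbon that carries hydrogen shows a C6-C3 distance of 2.11 Å. The forecast of 2.22 Å for C6-C3 turned out 0.11 Å too long, which counts as a hit. For scale, the product end of the path has a C5-C9 distance of 1.49 Å at the product end of the path and a C6-C3 distance of 1.49 Å.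

How far have the bonds come? Here by bond order is meant the Wiberg bond order in the IAO basis, by charge the IAO charge, at B3LYP-D3(BJ)/def2-SVP. The forming bonds show C5-C9 with a bond order of 0.30 at the transition state and C6-C3 with a bond order of 0.35. The bond between the two carbons of partner B stands with C9-C3 with a bond order of 2.54. Inside the ring, the two links between nitrogens show N1-N7 with a bond order of 1.59 and N10-N4 with a bond order of 1.60. In terms of progress, C5-C9 has made 29% of its change in bond order, and C6-C3 has made 34% of its change in bond order. The two forming bonds have made 31% of their change in bond order on average. The blind forecast that the transition state would be early holds: the saddle point is early.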